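At the reactant end of the path there are two separate molecules, and every bond is as drawn in the starting materials. The change as drawn is `COC(=O)[c:1]1c(=O)o[cH:8][cH:7][cH:2]1.C1CC1[CH:4]=[CH2:5]>>COC(=O)[C@@:1]12C(=O)O[C@@H:8]([CH:7]=[CH:2]1)[C@H:4](C1CC1)[CH2:5]2`. As drawn, from left to right, this step is a Diels-Alder reaction of a 2-pyrone with an alkene.

The pyrone ring has six members. Going round from the ring oxygen we meet C8, C7, C2 and C1, and then a ring carbonyl carbon that closes back onto the oxygen. C1 carries the ester group, a methyl ester, and C8, C7 and C2 each carry one hydrogen. The alkene has two carbons: C4 carries a three-membered carbon ring, and C5 is a methylene end.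

Reading across the arrow, two bonds form, C1-C5 and C8-C4. C1 and C8 stand opposite each other in the pyrone ring, so the alkene carbons bridge that ring. The product as drawn has three bridges of two atoms each between C1 and C8: C2 and C7; the carbonyl carbon and the ring oxygen; C5 and C4. C1 now has four carbon neighbours. C8 has the ring oxygen, C7, C4 and a hydrogen. C1, C8 and C4 are the three stereocentres of the drawn product.

The drawings also show the other bonds at work. C2-C7 rises to a double bond. C1-C2 and C7-C8 each drop to a single bond, and so does C5-C4.

Now the path itself. What follows is electronic energy at B3LYP-D3(BJ)/def2-SVP in the gas phase wherever nothing else is named, with each barrier counted from the complex of the two partners. Bond orders are Wiberg bond orders in the IAO basis and charges are IAO charges. The atoms to watch are C1 with C5, and C8 with C4. 5% into the stretch of the path in which the bonds change, the electronic energy at B3LYP-D3(BJ)/def2-SVP in the gas phase stands at 12.1 kcal/mol above the complex of the two partners; C1-C5 is 2.64 Å long (bond order 0.06), C8-C4 is 2.64 Å long (0.06).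

Where does the transition state lie? The transition state lies at 49% of the stretch of the path in which the bonds change. How high is that point? The climb comes out as a barrier of 24.0 kcal/mol in electronic energy above the complex of the two partners at B3LYP-D3(BJ)/def2-SVP in the gas phase. Beside it stands a barrier of 26.2 kcal/mol in electronic energy above the complex of the two partners at ωB97M-V/def2-TZVP//B3LYP-D3(BJ)/def2-SVP in the gas phase. How far have C1-C5 and C8-C4 come at the transition state? The two forming bonds have made 40% of their change in bond order at the transition state, on average: by that measure (under 40% early, over 60% late) it is central; where it lies on the way, in per cent of the stretch, is another measure. The path runs in one stage.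

On the product side of the transition state, look again at C1-C5 and C8-C4. 98% into the stretch of the path in which the bonds change, the electronic energy at B3LYP-D3(BJ)/def2-SVP in the gas phase stands at 7.2 kcal/mol below the complex of the two partners; C1-C5 is 1.75 Å long (bond order 0.87), C8-C4 is 1.61 Å long (0.93). The point at 98% of that stretch is not the path's end: its energy stands 10.5 kcal/mol above the minimum at the product end of the path. The calculation gives a reaction energy of -17.7 kcal/mol in electronic energy between the minima at the two ends of the path at B3LYP-D3(BJ)/def2-SVP in the gas phase. With the geometries unchanged, a better level, ωB97M-V/def2-TZVP, gives this step a reaction energy of -25.3 kcal/mol.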